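The ketene `CS[CH:6]=[C:7]=O` carries a methylthio group and one hydrogen on C6, and C7 is doubly bonded both to C6 and to its own oxygen. In the aldehyde `CC(C)[CH:8]=[O:9]`, the carbonyl carbon C8 carries an isopropyl group and one hydrogen, and O9 is its oxygen. The step as a whole is `CS[CH:6]=[C:7]=O.CC(C)[CH:8]=[O:9]>>CS[C@@H:6]1[C:7](=O)[O:9][C@H:8]1C(C)C`. Two new bonds, C6-C8 and C7-O9, form. C6-C7 drops to a single bond. C8-O9 drops to a single bond. The product `CS[C@@H:6]1[C:7](=O)[O:9][C@H:8]1C(C)C` has a four-membered ring of C6, C7, O9 and C8, with the methylthio group on C6, a carbonyl oxygen on C7 and the isopropyl group on C8.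

The saddle point of this step and the minima on both sides were optimised at B3LYP-D3(BJ)/def2-SVP. The structures then stay as they are for single-point energies at PBE0-D3(BJ)/def2-SVP and ωB97M-V/def2-TZVP. How high is the barrier at each of these levels, and by how much does the number differ between them? Throughout, energies are given in electronic energy at B3LYP-D3(BJ)/def2-SVP in the gas phase, unless something else is named, and a barrier is counted from the separated molecules. Of the two other levels, the first keeps the basis set of the geometry's own level and exchanges the functional. Going from B3LYP-D3(BJ)/def2-SVP to PBE0-D3(BJ)/def2-SVP//B3LYP-D3(BJ)/def2-SVP, in electronic energy in the gas phase, lowers the barrier, counted from the separated molecules, by 1.8 kcal/mol. The second exchanges both the functional and the basis set. Going from B3LYP-D3(BJ)/def2-SVP to ωB97M-V/def2-TZVP//B3LYP-D3(BJ)/def2-SVP, in electronic energy in the gas phase, raises the barrier, counted from the separated molecules, by 6.1 kcal/mol. What, then, are the barriers themselves? For the closure of the ring, with the saddle point and the minima on both sides kept as optimised at B3LYP-D3(BJ)/def2-SVP, the barrier in electronic energy above the separated molecules in the gas phase comes to 15.0 kcal/mol at B3LYP-D3(BJ)/def2-SVP, 13.3 kcal/mol at PBE0-D3(BJ)/def2-SVP and 21.2 kcal/mol at ωB97M-V/def2-TZVP.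

The same three levels also answer a second question: how far apart in energy do the two sides of the step lie? For the product against the two reactants, the calculation yields a reaction energy in electronic energy between the separate, relaxed molecules of the two sides at B3LYP-D3(BJ)/def2-SVP in the gas phase that comes to -32.2 kcal/mol. Next comes a reaction energy in electronic energy between the separate, relaxed molecules of the two sides at PBE0-D3(BJ)/def2-SVP//B3LYP-D3(BJ)/def2-SVP in the gas phase that comes to -39.9 kcal/mol. The final value is a reaction energy in electronic energy between the separate, relaxed molecules of the two sides at ωB97M-V/def2-TZVP//B3LYP-D3(BJ)/def2-SVP in the gas phase that comes to -33.0 kcal/mol.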